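`COc1cccc([N:4]2[CH2:7][C:6]2(C#N)C#N)c1`

You have two bonds to watch here, C6-C7 and N4-C7, so keep the drawing in front of you: `COc1cccc([N:4]2[CH2:7][C:6]2(C#N)C#N)c1>>COc1cccc([N+:4](=[CH2:7])[C-:6](C#N)C#N)c1`. C6-C7 breaks. N4-C7 rises to a double bond.

The step drawn here, read from left to right, is a ring opening of an aziridine to an azomethine ylide.

What sits on the reacting atoms? C6 carries two cyano groups, C7 is a methylene end with two hydrogens, and N4 bears the aryl ring, whose methoxy group stands meta to the nitrogen. The drawn ring on the left has three atoms. On the right, you see a formal plus on N4 and a formal minus on C6. That leaves you with a few questions. How long is the breaking bond at the saddle point? Where does the saddle point lie between the two ends? How high is it, and where does the step finish?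

Begin with the bond that breaks. The calculation has C6-C7 measuring 1.52 Å at the reactant end of the path, and then C6-C7 measuring 2.00 Å at the transition state. To follow both bonds along the path, you need one more convention: by bond order is meant the Wiberg bond order in the IAO basis, by charge the IAO charge, at B3LYP-D3(BJ)/def2-SVP. What do the two bonds look like at the saddle point? The optimised structure has a bond order of 0.51 for C6-C7 at the transition state, beside a bond order of 1.23 for N4-C7. C6-C7 stands at 57% of its change in bond order. Where does that place the saddle point? The transition state is central, and the path has a single stage.

Now look at that formal minus again. Has C6 begun to take up charge? You find 0.05 e on C6 at the reactant end of the path, then -0.04 e on C6 at the transition state. Its old partner C7 has -0.12 e on C7 at the reactant end of the path, then -0.10 e on C7 at the transition state.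

So how high is the climb? Energies are given in electronic energy at PBE0-D3(BJ)/def2-SVP//B3LYP-D3(BJ)/def2-SVP in the gas phase, unless something else is named, and a barrier is counted from the reactant at its lowest located minimum. For this step, the calculation finds a barrier in electronic energy above the reactant at its lowest located minimum at PBE0-D3(BJ)/def2-SVP//B3LYP-D3(BJ)/def2-SVP in the gas phase that comes to 27.6 kcal/mol. And where does the step end? It ends with a reaction energy of 2.9 kcal/mol in electronic energy between the separate, relaxed molecules of the two sides at PBE0-D3(BJ)/def2-SVP//B3LYP-D3(BJ)/def2-SVP in the gas phase.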